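How high is the barrier for turning one aromatic ring past its neighbour in this molecule? The drawing comes first. `[c:4]1([n:3]cc(c[c:9]1[Cl:10])Cl)-[c:11]1[c:8]([c:1](nn[c:5]1[Cl:2])C)-[c:7]1cnc(Cl)c[cH:6]1` Start and end are drawn alike, and no bond forms or breaks. A six-membered ring with two adjacent nitrogen atoms carries a methyl group on C1, and two pyridine rings sit side by side on it, joined through C11-C4 and C8-C7. Each pyridine ring also carries a chlorine away from its joining bond, and the ring joined at C7 keeps a hydrogen on C6. The origin of both energies and geometries is OrbMol v2, which is a neural network potential. The bond under study is C11-C4. The step is a rotation around the bond between two aromatic rings, through the plane. Around C11-C4, C9 bears a chlorine, N3 is bare, C5 bears a chlorine and C8 bears an aryl ring. The drawing leaves several questions open. Which atoms meet as the rings pass, and which contact is the tightest? What happens to the angle between the ring planes? Does the bond stretch, and does the angle at C4 open? Does the neighbouring ring stay still? How do the two ends compare in energy? The path has three points: the first minimum, the transition state and the second minimum. At the saddle point C5 faces N3 and C8 faces C9. The angle between the two ring planes goes from about 85° in the first minimum to 6° in the transition structure and to about 80° in the second minimum. The dihedral angle C5-C11-C4-C9 is 178° at the transition state. Where C5 passes N3, the nearest approach is Cl2···N3 at 2.74 Å, and where C8 passes C9, C7···Cl10 closes to 2.92 Å in the transition state. In the first minimum C11-C4 is 1.49 Å, at the transition state 1.52 Å, in the second minimum 1.49 Å. The angle C11-C4-C9 is 121° in the first minimum, 133° in the transition state and 122° in the second minimum. The potential mimics ωB97M-V/def2-TZVPD. C8-C7 turns as well on the way. The zero is the starting minimum, in gas-phase electronic energy. The rotation meets a 31.5 kcal/mol barrier. A single initial conformer lies behind the barrier. The end minus the start is 0.2 kcal/mol, too little to call one the lower. Only this passage was computed, not the one that brings C5 past C9.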